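`COC(=O)[N:8]=[N+:7]=[N-:6].C/[CH:3]=[CH:4]\C1CCC1`

Note to self on the azide and alkene step. Read the drawing slowly. On the azide, N8 carries the ester group, a methoxycarbonyl group. N7 stands in the middle of the three nitrogens with the formal plus charge, and N6 is the open end with the formal minus charge. On the alkene, C3 carries a methyl group, C4 carries a cyclobutyl ring, and each of these two carbons keeps one hydrogen. With labels, the whole step is `COC(=O)[N:8]=[N+:7]=[N-:6].C/[CH:3]=[CH:4]\C1CCC1>>COC(=O)[N:8]1[N:7]=[N:6][C@@H:3](C)[C@H:4]1C1CCC1`.

The step drawn here, read from left to right, is a 1,3-dipolar cycloaddition of an azide to an alkene.

Two bonds form: N8-C4 and N6-C3. That pairing puts the nitrogen with the ester group on the carbon with the cyclobutyl ring, and the open end of the azide on the carbon with the methyl group. N8-N7 drops to a single bond, and C4-C3 drops to a single bond. N7-N6 is drawn double on both sides of the arrow, and the formal charges on N7 and N6 are gone from the drawing of the product. The product has a five-membered ring made of three nitrogens in a row and two carbons. The ester group sits on one ring nitrogen, and the methyl group and the cyclobutyl ring sit on the two ring carbons, one each.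

Bookkeeping for everything below: the level is B3LYP-D3(BJ)/def2-SVP in the gas phase, the energies are given in electronic energy and a barrier is counted from the complex of the two partners, unless something else is named. Also, charges are IAO charges and bond orders are Wiberg bond orders in the IAO basis.

Two atom pairs to keep an eye on along the path: N8 with C4, and N6 with C3. 26% into the stretch of the path in which the bonds change, the electronic energy at B3LYP-D3(BJ)/def2-SVP in the gas phase stands at 16.4 kcal/mol above the complex of the two partners; N8-C4 is 2.38 Å long (bond order 0.14), N6-C3 is 2.33 Å long (0.19).

How high is the climb? It comes out as an 18.1 kcal/mol barrier at B3LYP-D3(BJ)/def2-SVP in the gas phase, in electronic energy, above the complex of the two partners. Beside it stands a 23.1 kcal/mol barrier at ωB97M-V/def2-TZVP//B3LYP-D3(BJ)/def2-SVP in the gas phase, in electronic energy, above the complex of the two partners. The path has a single stage.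

Where does the transition state lie? 43% of the stretch of the path in which the bonds change lies before the transition state.

How far have the two forming bonds come there? Early or late is judged here by the bond orders: on average the two forming bonds have come 34% of their way at the transition state (early under 40%, late over 60%), which makes it early; the place on the way, in per cent of the stretch, is a second measure.

Back to the same pairs, N8 with C4 and N6 with C3. 49% into the stretch of the path in which the bonds change, the electronic energy at B3LYP-D3(BJ)/def2-SVP in the gas phase stands at 17.9 kcal/mol above the complex of the two partners; N8-C4 is 2.20 Å long (bond order 0.32), N6-C3 is 2.02 Å long (0.46). The point at 49% of that stretch is not the path's end: its energy stands 42.5 kcal/mol above the minimum at the product end of the path. The calculation gives a reaction energy of -24.6 kcal/mol at B3LYP-D3(BJ)/def2-SVP in the gas phase, in electronic energy, between the minima at the two ends of the path.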